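`N=[C:9](N)[NH2:8].C[C:2]#[C:6]C`

What has to change between the two starting molecules and the product of the opening step? In step 1 C2-C9 and C6-N8 form and C9-N8 breaks. The starting molecules are `N=C(N)N`, with labels `N=[C:9](N)[NH2:8]`, and `CC#CC`, with labels `C[C:2]#[C:6][CH3:1]`. In the former, C9 is the central carbon. It carries an imine nitrogen and two amino groups, and N8 is the nitrogen of one of those amino groups. In the latter, C2 and C6 are the two carbons of the triple bond, each with a methyl group.

What do these changes leave behind? One molecule, `[H]/N=C(N)/C(C)=C(/C)N`, with labels `[H]/N=[C:9](N)/[C:2](C)=[C:6](\[NH2:8])[CH3:1]`. In it C9 holds its imine nitrogen, one amino group and C2, while the amino group of N8 sits on C6. The alkyne's triple bond is drawn as a double bond, and each of its carbons has a methyl group as before. The carbon fragment around C9 and the amino group stand on neighbouring carbons of that double bond.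

A drawing of two sides says nothing about the point between them, and that is the next thing to know. Four atoms take part, C2, C6, N8 and C9, and at the saddle point they form a ring of four atoms. How long are C2-C9 and C6-N8, the two bonds that form, and C9-N8, the one that breaks? The optimised saddle point has lengths of 1.80 Å for C2-C9 and 2.01 Å for C6-N8 and 1.52 Å for C9-N8 at the saddle point of step 1. Lengths are one measure; which measure of bonding stands beside them? Bond orders are Wiberg bond orders in the IAO basis and charges are IAO charges, at B3LYP-D3(BJ)/def2-SVP on the data set's geometries. By that measure the calculation finds a C2-C9 bond order of 0.53 at the saddle point of step 1, a C6-N8 bond order of 0.39 and a C9-N8 bond order of 0.86. And the alkyne bond, which the drawings change from triple to double? It shows a C2-C6 bond order of 2.11.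

How high does this saddle point lie, what kind of energy is meant, and whose numbers are these? A barrier counts from the side before its step, each molecule optimised on its own; all energies are electronic energies, without zero-point or thermal corrections, at B3LYP-D3/TZVP in the gas phase. A trained classifier tied each saddle point to its reaction in the RGD1 data set, which reports no path followed from any of them at a DFT level; the energies, at B3LYP-D3/TZVP, are the set's own; bond orders and charges are ours, at B3LYP-D3(BJ)/def2-SVP on its geometries. Does each saddle point truly belong to the two sides assigned to it? That question stays a question. With the convention said, the computed result is a barrier of 61.0 kcal/mol for step 1. What does the product side give back? The step comes with a reaction energy of -30.8 kcal/mol for step 1. The way back has a reverse barrier of 91.9 kcal/mol for step 1.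

Before the next step is read, what is a label worth once it is carried from one entry into another? One atom, one label, from the first structure to the last: that is our bookkeeping. Among like atoms of a molecule the calculations do not say which one carries a label on.

Which bonds change in the second step? In step 2 C1-C2 forms and C1-C6 breaks. In its reactant the methyl carbon C1 is bonded to C6, the carbon that also bears N8. The product is `[H]/N=C(\N)C(C)(C)[C-]=[NH2+]`, with labels `[H]/N=[C:9](\N)[C:2](C)([C-:6]=[NH2+:8])[CH3:1]`. There C1 is bonded to C2, which now carries two methyl groups, C9 and C6, all by single bonds. C6 is left with two neighbours, C2 and N8, and is drawn with a negative formal charge; N8 is drawn with a positive one. In the drawings C2-C6 drops to a single bond and C6-N8 rises to a double bond.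

Three of the four atoms whose bonds change, C1, C2 and C6, form a ring at the saddle point; the bond from C6 to N8 lies outside it. How is C1 held between its two partners there? The saddle point shows lengths of 2.01 Å for C1-C2 and 1.92 Å for C1-C6 at the saddle point of step 2. In bond orders this reads as a C1-C2 bond order of 0.46 and a C1-C6 bond order of 0.51. For the two bonds that change only in order there are a C6-N8 bond order of 1.36 and a C2-C6 bond order of 1.33. What does this saddle point cost? The answer is a barrier of 79.6 kcal/mol for step 2. The step carries a reaction energy of 37.0 kcal/mol for step 2. For the way back there is a reverse barrier of 42.6 kcal/mol for step 2.

Both steps are now told, each by its own numbers. What entitles anyone to lay them end to end and read one scale over both? Each step is an entry of its own in the data set; we have joined them: one entry's product is the next entry's reactant, and its energies in the two entries agree within 0.05 kcal/mol. Whether a molecule would take this road, the numbers do not say. Is there another road between these structures, with other saddle points? Nothing computed here speaks to that.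

One set of statements concerns which step and which point stand out. Judged by electronic energy, step 2 is the slowest step of this chain: its barrier, 79.6 kcal/mol, is the largest, and it is also the largest rise to any later saddle point. The highest point of this chain, the saddle point of step 1, does not belong to its slowest step: the largest barrier is step 2's. On the common scale, the highest point of this chain is the saddle point of step 1, 61.0 kcal/mol above the starting molecules.

The other set places the second saddle point and the last structure on that scale. The product of step 1 lies 30.8 kcal/mol below the starting molecules; step 2's barrier is 79.6 kcal/mol; so its saddle point lies 48.8 kcal/mol above the starting molecules. As for the last structure, this chain ends 6.2 kcal/mol above the starting molecules.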